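I start from what the forecaster could see. It had the drawn structures, the list of bonds that change, the level and the medium. It had no number of the calculation. I put myself in the same place and look at the reactant, `CC[N:4](C)[CH2:2][NH2:5]`.

C2 is a methylene carbon between two nitrogens. N4 is the tertiary one, bearing an ethyl and a methyl group. N5 is the primary amino nitrogen. The products are `[NH2+:5]=[CH-:2]` and `CC[NH:4]C`. I read the changes off the drawings. C2-H2 breaks. C2-N4 breaks. N4-H2 forms. The hydrogen leaves the carbon and ends on the nitrogen that also leaves the carbon. C2, H2 and N4 make a ring of three atoms at the transition state, and C2-N5 lies outside it.

Now the reasoning of the forecaster, kept short. The forecaster reasoned that making a carbon with only two neighbours from a saturated one should cost a great deal of energy. It reasoned that the amino group on C2 would soften this cost by lending its lone pair to the carbon. The forecaster argued that the hydrogen could move across only once the bond from C2 to N4 was stretched. The forecaster concluded that the transition state should be late, since the step was expected to be so costly. At that point C2-H2 was expected to be stretched beyond a normal bond, and N4-H2 was expected to be fairly short already. The barrier was expected to sit somewhat above the cost of the whole step.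

That is the forecast. I turn to the geometry of the saddle point, bond by bond.

I take the new bond to nitrogen. The optimised structure has N4-H2 measuring 1.35 Å at the transition state. On this distance, the forecast of 1.28 Å for N4-H2 came out 0.07 Å too short, which counts as a hit.

Next the bond from carbon to the same hydrogen. It starts with C2-H2 measuring 1.10 Å at the reactant end of the path, and the saddle point shows C2-H2 measuring 1.22 Å at the transition state. The forecast of 1.38 Å for C2-H2 came out 0.16 Å too long.

The third side of the ring is C2-N4. In the calculation I find C2-N4 measuring 1.47 Å at the reactant end of the path and then C2-N4 measuring 2.22 Å at the transition state.

Lengths alone do not tell me how far each bond has changed. I need bond orders, and a convention for them: the charges are IAO charges and the bond orders are of Wiberg's kind, in the IAO basis, at B3LYP-D3(BJ)/def2-SVP. With that fixed, N4-H2 has covered 37% of the way to its product bond order at the transition state, and C2-H2 has covered 38% of the way to its product bond order. For the carbon-nitrogen side, C2-N4 has covered 52% of the way to its product bond order. Over the ring, the three forming and breaking bonds have made 42% of their change in bond order on average. The bond outside the ring carries a bond order of 1.43 for C2-N5. Where does that place the saddle point along the path? The blind forecast that the transition state would be late does not hold: the saddle point is central.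

One look at the motion across the top. The structure has a single imaginary frequency of 1255i cm-1. Within that mode, N4-H2 makes up 76% of the stretching of the three forming and breaking bonds in the imaginary mode, and C2-H2 makes up 24% of the stretching of the three forming and breaking bonds in the imaginary mode.

What remains is the height. I fix the convention for energies once: unless something else is named, an energy here is an electronic energy at ωB97M-V/def2-TZVP on geometries from B3LYP-D3(BJ)/def2-SVP in the gas phase, and a barrier is counted from the minimum at the reactant end of the path. The cost of the whole step enters as a reaction energy in electronic energy between the minima at the two ends of the path at ωB97M-V/def2-TZVP//B3LYP-D3(BJ)/def2-SVP in the gas phase that comes to 51.8 kcal/mol. The climb to the saddle point comes out as a barrier of 72.6 kcal/mol in electronic energy above the minimum at the reactant end of the path at ωB97M-V/def2-TZVP//B3LYP-D3(BJ)/def2-SVP in the gas phase. Against this number, the blind forecast of 62.0 kcal/mol for the barrier in electronic energy above the minimum at the reactant end of the path at ωB97M-V/def2-TZVP//B3LYP-D3(BJ)/def2-SVP in the gas phase came out 10.6 kcal/mol too low.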